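The bonds to make and break all stand in this reaction: `[BH3-:3][NH3+:6].C[C@@H](C1CCC1)[CH:9]=[O:1]>>[BH2:3][NH2:6].C[C@@H](C1CCC1)[CH2:9][OH:1]`. You make H6-O1 and H3-C9, you break H6-N6 and B3-H3, and C9-O1 drops to a single bond. So H6 travels from nitrogen to oxygen, and H3 travels from boron to carbon. The step drawn here, read from left to right, is a transfer of two hydrogens from an amine borane to a carbonyl group.

What do you want to know about this step? How high is its barrier? But which barrier do you mean: in which kind of energy, and counted from where? One saddle point carries several numbers, all of them correct, so let us walk through them in turn.

We need a convention to begin with: unless something else is named, an energy here is an electronic energy at ωB97M-V/def2-TZVP on geometries from B3LYP-D3(BJ)/def2-SVP in the gas phase, and a barrier is counted from the separated molecules. In the calculation, this saddle point has a barrier in electronic energy above the separated molecules at ωB97M-V/def2-TZVP//B3LYP-D3(BJ)/def2-SVP in the gas phase that comes to 3.9 kcal/mol.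

Now go through the kinds of energy, one term at a time. What about zero-point energy? The calculation places a barrier in electronic energy with zero-point energy above the separated molecules at ωB97M-V/def2-TZVP//B3LYP-D3(BJ)/def2-SVP in the gas phase that comes to 3.5 kcal/mol. And enthalpy? Here you read a barrier in enthalpy above the separated molecules at ωB97M-V/def2-TZVP//B3LYP-D3(BJ)/def2-SVP in the gas phase that comes to 2.4 kcal/mol. Free energy is the next stop, and the saddle point carries a barrier in free energy (harmonic, 1 atm) above the separated molecules at ωB97M-V/def2-TZVP//B3LYP-D3(BJ)/def2-SVP in the gas phase that comes to 14.9 kcal/mol. What about the low modes? Their treatment brings a barrier in free energy (low modes after Grimme, 1 atm) above the separated molecules at ωB97M-V/def2-TZVP//B3LYP-D3(BJ)/def2-SVP in the gas phase that comes to 15.5 kcal/mol.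

One choice remains among the kinds of energy. A standard state is the reference concentration or pressure at which the free energy of each dissolved species is quoted. Take the harmonic treatment again and you arrive at a barrier in free energy (harmonic, 1 M) above the separated molecules at ωB97M-V/def2-TZVP//B3LYP-D3(BJ)/def2-SVP in the gas phase that comes to 13.0 kcal/mol. With the low modes treated after Grimme, you reach a barrier in free energy (low modes after Grimme, 1 M) above the separated molecules at ωB97M-V/def2-TZVP//B3LYP-D3(BJ)/def2-SVP in the gas phase that comes to 13.6 kcal/mol.

Now the other question: where does the count start? Up to now, every barrier has stood on the separated molecules. The two partners can also meet in a complex, and that complex is a starting point of its own. The saddle point then carries a barrier in electronic energy above the complex of the two partners at ωB97M-V/def2-TZVP//B3LYP-D3(BJ)/def2-SVP in the gas phase that comes to 13.7 kcal/mol. Among the free energies, you find a barrier in free energy (harmonic, 1 M) above the complex of the two partners at ωB97M-V/def2-TZVP//B3LYP-D3(BJ)/def2-SVP in the gas phase that comes to 14.2 kcal/mol.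

How far apart do the two zeros lie? Counted from the complex of the two partners the barrier in electronic energy at B3LYP-D3(BJ)/def2-SVP in the gas phase is 12.4 kcal/mol higher than counted from the separated molecules. The depth of the complex is no sharp number here: in a double-zeta basis close partners borrow each other's basis functions, and that lowers both the complex and the transition state by a few kcal/mol against the separated molecules.

Where does the step lead? The path shows a reaction energy in electronic energy between the minima at the two ends of the path at B3LYP-D3(BJ)/def2-SVP in the gas phase that comes to -17.4 kcal/mol. It also shows a reaction energy in electronic energy between the minima at the two ends of the path at ωB97M-V/def2-TZVP//B3LYP-D3(BJ)/def2-SVP in the gas phase that comes to -19.1 kcal/mol.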